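`[CH:1]#[N+:7][CH2-:5].CCOC(=O)/[CH:8]=[CH:9]/C`

C1-C8 and C5-C9 are the two bonds to make in `[CH:1]#[N+:7][CH2-:5].CCOC(=O)/[CH:8]=[CH:9]/C>>CCOC(=O)[C@H:8]1[CH:1]=[N:7][CH2:5][C@@H:9]1C`. The step drawn here, read from left to right, is a 1,3-dipolar cycloaddition of a nitrile ylide to an alkene. The ylide is a chain of three heavy atoms: C1 carries one hydrogen and a triple bond to N7, N7 carries a formal plus charge and a single bond to C5, and C5 is a methylene end with a formal minus charge. The alkene partner is drawn trans: C8 carries one hydrogen and the ethyl ester group, and C9 carries one hydrogen and a methyl group. On the product side, the new bond C1-C8 ties C1 to the ester-bearing carbon, and the new bond C5-C9 ties the methylene end to the methyl-bearing carbon. C8-C9 drops to a single bond. No pair of atoms bonded on the left stands apart on the right. The product ring has five atoms, C1, N7, C5, C9 and C8, and it is a cyclic imine: C1 and N7 share a double bond, and N7 and C5 carry no formal charge. C8 and C9 are both drawn as stereocentres. Electronic energies in the gas phase are used throughout; a reaction energy is the difference between the separate, relaxed molecules of the two sides; both levels are run on one set of geometries, from B3LYP-D3(BJ)/def2-SVP. This step's reaction energy reads -60.1 kcal/mol at B3LYP/def2-SVP and -66.8 kcal/mol at B3LYP-D3(BJ)/def2-SVP; that is a shift of -6.7 kcal/mol. For this class (262 counted steps), the shift has a median of -7.4 kcal/mol, eight of ten from -9.0 kcal/mol to -6.1 kcal/mol; this step is among those counted and lies inside that span. As to a further step of the class, its reaction energy at B3LYP/def2-SVP less 7.4 kcal/mol stands for the one at B3LYP-D3(BJ)/def2-SVP; the margin is 1.6 kcal/mol (how far the span above reaches from its median); what the margin covers is the shift's spread among the counted steps, not the error of either level. On this step: -60.1 kcal/mol less 7.4 kcal/mol gives -67.5 kcal/mol, against -66.8 kcal/mol at B3LYP-D3(BJ)/def2-SVP; the difference, 0.7 kcal/mol, is inside the margin.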